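`CC(C)/[CH:9]=[S+:7]/[O-:6].c1coc([C:4]#[CH:3])c1`

Five atoms, C9, S7, O6, C3 and C4, make up the ring of reacting atoms at the saddle point of the step `CC(C)/[CH:9]=[S+:7]/[O-:6].c1coc([C:4]#[CH:3])c1>>CC(C)[C@@H:9]1[S:7][O:6][CH:3]=[C:4]1c1ccco1`. The step drawn here, read from left to right, is a 1,3-dipolar cycloaddition of a sulfine (a thiocarbonyl oxide) to an alkyne.

The structures show what has to happen. In the sulfine `CC(C)/[CH:9]=[S+:7]/[O-:6]`, C9 carries one hydrogen and an isopropyl group and is double-bonded to S7. S7 bears the formal positive charge, and its neighbour O6 bears the formal negative charge. The alkyne `[CH:3]#[C:4]c1ccco1` ends in C3, which carries a hydrogen, while its inner carbon C4 carries a furan ring. Two bonds form: C9-C4 joins the carbon end of the sulfine to the inner alkyne carbon, and O6-C3 joins the oxygen end to the terminal carbon. C9-S7 drops to a single bond, and the triple bond C4-C3 becomes a double bond. The formal charges are gone in the product `CC(C)[C@@H:9]1[S:7][O:6][CH:3]=[C:4]1c1ccco1`, a five-membered ring in which sulfur and oxygen are neighbours. The isopropyl group stays on C9, and the furan ring stays on C4.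

The saddle point and the minima on both sides were optimised at B3LYP-D3(BJ)/def2-SVP in the gas phase, and every other level here is a single point on those geometries. How high is this saddle point, and how far does the number differ from level to level? What happens to the barrier when only the basis set changes, when only the functional changes, and when both change? For what follows, energies are given in electronic energy at B3LYP-D3(BJ)/def2-SVP in the gas phase, unless something else is named, and a barrier is counted from the separated molecules.

The first single point changes the basis set alone: set against B3LYP-D3(BJ)/def2-SVP, B3LYP-D3(BJ)/6-31G(d)//B3LYP-D3(BJ)/def2-SVP moves the barrier, counted from the separated molecules, by 0.4 kcal/mol, which counts as about the same, both in electronic energy in the gas phase. The second keeps that basis set and changes the functional: set against B3LYP-D3(BJ)/def2-SVP, M06-2X/6-31G(d)//B3LYP-D3(BJ)/def2-SVP raises the barrier, counted from the separated molecules, by 3.7 kcal/mol, both in electronic energy in the gas phase. The third changes functional and basis set alike: set against B3LYP-D3(BJ)/def2-SVP, PBE0-D3(BJ)/def2-TZVP//B3LYP-D3(BJ)/def2-SVP raises the barrier, counted from the separated molecules, by 8.3 kcal/mol, both in electronic energy in the gas phase.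

How high does the saddle point stand at each of these levels? With the saddle point and the minima on both sides kept as optimised at B3LYP-D3(BJ)/def2-SVP, the barrier in electronic energy above the separated molecules in the gas phase comes to 10.1 kcal/mol at B3LYP-D3(BJ)/def2-SVP, 10.5 kcal/mol at B3LYP-D3(BJ)/6-31G(d), 13.8 kcal/mol at M06-2X/6-31G(d) and 18.5 kcal/mol at PBE0-D3(BJ)/def2-TZVP.

Now the whole step, from the reactants to the ring. The optimised minima carry a -68.6 kcal/mol reaction energy in electronic energy between the separate, relaxed molecules of the two sides at B3LYP-D3(BJ)/def2-SVP in the gas phase. The first single point assigns the step a -66.6 kcal/mol reaction energy in electronic energy between the separate, relaxed molecules of the two sides at B3LYP-D3(BJ)/6-31G(d)//B3LYP-D3(BJ)/def2-SVP in the gas phase. The second assigns it a -72.0 kcal/mol reaction energy in electronic energy between the separate, relaxed molecules of the two sides at M06-2X/6-31G(d)//B3LYP-D3(BJ)/def2-SVP in the gas phase. The third assigns it a -57.7 kcal/mol reaction energy in electronic energy between the separate, relaxed molecules of the two sides at PBE0-D3(BJ)/def2-TZVP//B3LYP-D3(BJ)/def2-SVP in the gas phase. Outside that comparison, ωB97M-V/def2-TZVP, which benchmarks usually find more accurate, gives this step a barrier of 21.6 kcal/mol and a reaction energy of -55.4 kcal/mol on the same geometries.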